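Notes to self on the ring closure `C/[N:6]=[C:9](C)/[C:5](C)=[CH:2]/O>>C[N:6]1[C:9](C)=[C:5](C)[C@H:2]1O`.

Start from what the drawing shows. The reactant `C/[N:6]=[C:9](C)/[C:5](C)=[CH:2]/O` is an open chain of four reacting atoms, N6, C9, C5 and C2. N6 carries a methyl group and is drawn with a double bond to C9. C9 carries a methyl group and is joined by a single bond to C5. C5 also carries a methyl group and is drawn with a double bond to C2. C2 is the chain end, with one hydrogen and a hydroxyl group on it. The two ends of the chain, N6 and C2, are unbonded in the reactant.

The product `C[C:5]1=[C:9](C)[N:6](C)[C@@H:2]1O` is a ring of four atoms, made of the same N6, C9, C5 and C2. C2-N6 forms, and that is the only new bond. C5-C2 drops to a single bond. C9-C5 rises to a double bond. C9-N6 drops to a single bond. Every substituent stays where it was, so C2 ends up as a stereocentre bearing the hydroxyl group, next to the methylated nitrogen. The reacting atoms at the transition state form that same ring of four atoms.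

Questions to carry along the path. How long is C2-N6 at each stop, and what is its bond order there? Where in the stretch of bond changes does the transition state lie? How high is the barrier? Does the path have one stage or several?

Conventions, so I can read these notes later: bond orders are Wiberg bond orders in the IAO basis. Also, the level is B3LYP-D3(BJ)/def2-SVP in the gas phase and the energies are given in electronic energy, unless something else is named; a barrier is counted from the minimum at the reactant end of the path.

Now walk from the reactant end, keeping an eye on the gap between the two chain ends. The calculation gives a stop on the way up: 26% into the stretch of the path in which the bonds change, the electronic energy at B3LYP-D3(BJ)/def2-SVP in the gas phase stands at 28.3 kcal/mol above the minimum at the reactant end of the path; C2-N6 is 2.27 Å long (bond order 0.22).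

Next thing to look for is the top. According to the calculation, the transition state comes at 53% of the stretch of the path in which the bonds change. In terms of bond progress, judged by how far the bond changes have come, the transition state is central. For the new bond itself, the calculation finds that C2-N6 reaches half of its change at 54% of the stretch of the path in which the bonds change.

How high is that top? The calculation gives a barrier of 34.4 kcal/mol in electronic energy above the minimum at the reactant end of the path at B3LYP-D3(BJ)/def2-SVP in the gas phase. A single-point check on the same geometry gives a barrier of 34.9 kcal/mol in electronic energy above the minimum at the reactant end of the path at ωB97M-V/def2-TZVP//B3LYP-D3(BJ)/def2-SVP in the gas phase.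

On the number of stages, the calculation says the path has a single stage.

Last, look at the ring at the product end of the stretch, again at the nitrogen to carbon contact that closes it. There the calculation finds that 98% into the stretch of the path in which the bonds change, the electronic energy at B3LYP-D3(BJ)/def2-SVP in the gas phase stands at 20.6 kcal/mol above the minimum at the reactant end of the path; C2-N6 is 1.57 Å long (bond order 0.87).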